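Which bonds have to be made and broken in the step `CC(=O)[C:3]#[N+:6][N-:2]C.C1C[C:5](=[O:9])C1>>CC(=O)[C:3]1=[N:6][N:2](C)[C:5]2(CCC2)[O:9]1`, and how high is its barrier?

As drawn, from left to right, this step is a 1,3-dipolar cycloaddition of a nitrile imine to a carbonyl group.

The bonds to be made are C3-O9 and N2-C5, and no bond breaks outright. In the nitrile imine, the chain of the dipole runs from C3 through N6 to N2. C3 carries an acetyl group and is drawn with a triple bond to N6. N6 bears the formal positive charge and has no substituent. N2 bears the formal negative charge and carries a methyl group. The other partner is cyclobutanone. Its carbonyl carbon, C5, is a member of a four-membered ring, and the other three ring atoms are methylene carbons. O9 is bonded to C5 alone.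

The carbon end of the dipole, C3, bonds to the carbonyl oxygen, O9, and the nitrogen end, N2, bonds to the carbonyl carbon, C5. C3-N6 goes from the triple bond of the drawing to a double bond, and O9-C5 drops to a single bond. N2-N6 is drawn as a single bond on both sides. At the saddle point, the reacting atoms form a ring of five atoms.

The product holds a new five-membered ring of C3, N6, N2, C5 and O9, and both formal charges are gone. C5 now bears O9 and N2 beside its two methylene neighbours, so it is the spiro atom shared with the four-membered ring. C3 still carries the acetyl group, and N2 the methyl group.

Counted from the separated molecules: electronic energies, gas phase, geometries from B3LYP-D3(BJ)/def2-SVP throughout.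

The barrier of this step: 2.8 kcal/mol at B3LYP-D3(BJ)/def2-SVP; 7.8 kcal/mol at B3LYP-D3(BJ)/def2-TZVP; the move, +5.0 kcal/mol.

Over 39 steps of the class, computed alike, that change has a median of +2.9 kcal/mol; its middle eight tenths run from +2.4 kcal/mol to +4.7 kcal/mol: this step lies over the upper end of that span.

What to allow for on a next step of this class computed alike: 1.8 kcal/mol around the barrier at B3LYP-D3(BJ)/def2-SVP with the class's median added, as in eight of ten or more of these steps.

For this step the sum did not come within the allowance: 5.7 kcal/mol, 2.1 kcal/mol from its barrier at B3LYP-D3(BJ)/def2-TZVP; without the median added the miss is 5.0 kcal/mol; this step is itself among the 39 steps counted.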